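Which groups sit on the reacting atoms of `CC(=O)[N-:2][N+:7](C)=[CH2:4].CC(=O)N[CH:8]=[CH2:1]>>CC(=O)N[C@H:8]1[CH2:4][N:7](C)[N:2](C(C)=O)[CH2:1]1`? N2 carries the negative charge and an acetyl group. N7 carries the positive charge and a methyl group, and a double bond ties it to the methylene carbon C4. In the other molecule, C8 bears the amide nitrogen with its own acetyl group, and C1 is the methylene end of the alkene.

What must change? C4-C8 forms and N2-C1 forms, while C4-N7 drops to a single bond and C8-C1 drops to a single bond. The product holds a five-membered ring.

As drawn, from left to right, this step is a 1,3-dipolar cycloaddition of an azomethine imine to an alkene.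

What can be asked of the structures alone, with no calculation to hand? The forecaster reasoned that the acetyl group on N2 would weaken that nitrogen as an attacker. It expected the negative charge to give up its spread into the carbonyl during ring closure, and that should raise the barrier somewhat. The forecaster reasoned that swapping two pi bonds for two sigma bonds would release plenty of energy. It also expected the conjugation lost in both reactants to trim that gain back.

Before any height can mean anything, its yardstick has to be named: the level is ωB97M-V/def2-TZVP//B3LYP-D3(BJ)/def2-SVP in the gas phase and the energies are given in electronic energy, unless something else is named; a barrier is counted from the separated molecules. The saddle point in question has the exo shape. How high does it stand? The calculation gives a 13.7 kcal/mol barrier in electronic energy above the separated molecules at ωB97M-V/def2-TZVP//B3LYP-D3(BJ)/def2-SVP in the gas phase. The blind forecast of 13.0 kcal/mol for the barrier in electronic energy above the separated molecules at ωB97M-V/def2-TZVP//B3LYP-D3(BJ)/def2-SVP in the gas phase lies 0.7 kcal/mol under the calculated value and counts as a hit.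

A sceptic asks next whether that figure belongs to one method alone. On the geometries optimised at B3LYP-D3(BJ)/def2-SVP, the saddle point's and those of the minima on both sides, the barrier in electronic energy above the separated molecules in the gas phase comes to 8.6 kcal/mol at B3LYP-D3(BJ)/def2-SVP, 17.3 kcal/mol at B3LYP/6-31G(d), 12.5 kcal/mol at B3LYP-D3(BJ)/def2-TZVP and 13.7 kcal/mol at ωB97M-V/def2-TZVP. How far does each entry sit from the method that produced the geometries? In electronic energy in the gas phase, the change from B3LYP-D3(BJ)/def2-SVP to B3LYP/6-31G(d)//B3LYP-D3(BJ)/def2-SVP raises the barrier, counted from the separated molecules, by 8.7 kcal/mol. The second comparison concerns the same functional with another basis set: in electronic energy in the gas phase, the change from B3LYP-D3(BJ)/def2-SVP to B3LYP-D3(BJ)/def2-TZVP//B3LYP-D3(BJ)/def2-SVP raises the barrier, counted from the separated molecules, by 3.9 kcal/mol.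

Where does the step end up? The calculation finds a reaction energy in electronic energy between the minima at the two ends of the path at ωB97M-V/def2-TZVP//B3LYP-D3(BJ)/def2-SVP in the gas phase that comes to -34.0 kcal/mol. The geometry method returns a reaction energy in electronic energy between the minima at the two ends of the path at B3LYP-D3(BJ)/def2-SVP in the gas phase that comes to -28.1 kcal/mol. The step also has a reaction energy in electronic energy between the separate, relaxed molecules of the two sides at ωB97M-V/def2-TZVP//B3LYP-D3(BJ)/def2-SVP in the gas phase that comes to -46.0 kcal/mol. The blind forecast of -33.0 kcal/mol for the reaction energy in electronic energy between the separate, relaxed molecules of the two sides at ωB97M-V/def2-TZVP//B3LYP-D3(BJ)/def2-SVP in the gas phase lies 13.0 kcal/mol over the calculated value.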